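Start with what the forecaster had in hand: the drawn structures and the list of bonds that change, and none of the computed numbers. The reaction as drawn is `C=[C:5](C)[C:7](=C)C.[H]/N=[CH:1]/[NH2:2]>>C=[C:7](C)[NH2:2].[H]/N=[CH:1]/[C:5](=C)C`. Partner A is `C=[C:5](C)[C:7](=C)C`, which bears C5 and C7, and partner B is `[H]/N=[CH:1]/[NH2:2]`, which bears C1 and N2. In partner A the central single bond joins C5 and C7, and each of these carbons also bears a methyl group and a methylene end. In partner B the amino nitrogen N2 is bonded to C1, and C1 also bears the imine nitrogen. The bonds C7-C5 and N2-C1 break, while C5-C1 and C7-N2 form, and the reacting atoms make a ring of four atoms at the transition state.

The forecaster reasoned that two single bonds would be traded for two single bonds across those four atoms. It thought that no lone pair or pi system could guide the exchange as an allowed process. It reasoned that there would be no polar driving force. The forecaster expected both old bonds to stretch a good deal before either new one had formed. It judged that the methyl groups on C5 and C7 might trim the barrier somewhat but could not make the step easy. It then guessed one figure for the barrier. The forecaster pictured both old bonds breaking while both new ones formed, and it expected a roughly symmetric transition state placed centrally. The forecaster guessed a length for each forming bond. It reasoned that C7-N2 would be shorter than C5-C1 since it joined a smaller pair of atoms and had some help from the nitrogen lone pair.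

Now to the calculation. Energies are given in electronic energy at ωB97M-V/def2-TZVP//B3LYP-D3(BJ)/def2-SVP in the gas phase, unless something else is named, and a barrier is counted from the separated molecules. For the reaction as a whole, the calculation has a reaction energy of 5.4 kcal/mol in electronic energy between the separate, relaxed molecules of the two sides at ωB97M-V/def2-TZVP//B3LYP-D3(BJ)/def2-SVP in the gas phase. On the cost of bending the partners into shape, the 91.9 kcal/mol of electronic energy to distort partner A, the 12.0 kcal/mol of electronic energy to distort partner B and the electronic interaction energy of -14.3 kcal/mol between them add up to the barrier of 89.6 kcal/mol in electronic energy above the separated molecules at B3LYP-D3(BJ)/def2-SVP in the gas phase. Next comes a barrier of 95.4 kcal/mol in electronic energy above the separated molecules at ωB97M-V/def2-TZVP//B3LYP-D3(BJ)/def2-SVP in the gas phase. The blind forecast of 65.0 kcal/mol for the barrier in electronic energy above the separated molecules at ωB97M-V/def2-TZVP//B3LYP-D3(BJ)/def2-SVP in the gas phase lies 30.4 kcal/mol under the calculated value.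

Turn then to the geometry of the saddle point. The optimised structure has C5-C1 at 2.28 Å at the transition state. The forecast of 2.15 Å for C5-C1 is 0.13 Å shorter than the calculated value and counts as a hit. The other new bond comes in with C7-N2 at 1.51 Å. The forecast of 2.00 Å for C7-N2 is 0.49 Å longer than the calculated value. The path starts out with C7-C5 at 1.49 Å at the reactant end of the path and N2-C1 at 1.36 Å. The saddle point has those two old bonds as C7-C5 at 2.02 Å at the transition state and N2-C1 at 1.49 Å. The structure carries a single imaginary frequency of 404i cm-1. Of the stretching of the four forming and breaking bonds in the imaginary mode, C7-C5 makes up 73%, and of the stretching of the four forming and breaking bonds in the imaginary mode, C5-C1 makes up 25%.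

To see how far each bond has come, note that charges are IAO charges and bond orders are Wiberg bond orders in the IAO basis, at B3LYP-D3(BJ)/def2-SVP. C7-N2 has made 77% of its change in bond order at the transition state, and C7-C5 has made 58% of its change in bond order. N2-C1 has made 28% of its change in bond order, and C5-C1 has made 21% of its change in bond order. The guess that both old bonds would stretch a good deal before either new one had formed does not hold: C7-N2 is largely formed while N2-C1 has stretched only a little. The four forming and breaking bonds have made 46% of their change in bond order on average. On the overall look of the saddle point, the blind forecast that the transition state would be central holds: this is a central transition state. It is less symmetric than forecast, though, with C7-N2 well ahead of C5-C1.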